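`C/[C:9](=[CH:5]/[C:3](C(F)(F)F)=[O:6])[O:7][C:4](=O)c1ccccc1F>>C[C:9](/[CH:5]=[C:3](/C(F)(F)F)[O:6][C:4](=O)c1ccccc1F)=[O:7]`

`COC(OC)[C:4](=O)[O:7]/[C:9](C)=[CH:5]\[C:3](C(F)(F)F)=[O:6]>>COC(OC)[C:4](=O)[O:6]/[C:3](C(F)(F)F)=[CH:5]\[C:9](C)=[O:7]`

Read from left to right, both reactions drawn here are of one class: each is a 1,5-shift of an acyl group between the two oxygens of an enol ester of a 1,3-dicarbonyl compound.

The single change between the two structures is the group on C4: a 2-fluorophenyl group in the 2-fluorophenyl member, a dimethoxymethyl group in the dimethoxymethyl member. That group is bonded directly to C4, the acyl carbon, and C4 is an atom that gains one bond and loses another in the reaction. In the 2-fluorophenyl member it is a benzene ring with its fluorine on the ring carbon next to the one attached to C4; in the dimethoxymethyl member it is a carbon carrying a hydrogen and two methoxy groups. Everything else is common to both reactants. C4 carries a carbonyl oxygen and is joined through O7 to C9, so each reactant is an ester of an enol. C9 bears a methyl group and is double-bonded to C5, a carbon with one hydrogen. C5 is joined to C3, which bears a trifluoromethyl group and is double-bonded to the ketone oxygen O6. In both members O6-C4 forms and O7-C4 breaks. Along the chain as drawn, O6-C3 drops to a single bond, C3-C5 rises to a double bond, C5-C9 drops to a single bond and C9-O7 rises to a double bond. The products carry the acyl group on O6: C3, with its trifluoromethyl group, is now the enol carbon, and C9, with its methyl group, is a ketone carbon bearing O7.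

Each structure is optimised at B3LYP-D3(BJ)/def2-SVP, and the harmonic frequencies are computed on it at the same level; either member's barrier starts from the reactant at its lowest located minimum; which barrier is the lower is said only for gaps over 1.0 kcal/mol; the barriers are given at B3LYP-D3(BJ)/def2-SVP, in the gas phase, all of them; for the free energies every molecule counts as an ideal gas at 1 atm and 298.15 K.

The barriers in electronic energy are 13.8 kcal/mol for the 2-fluorophenyl member and 10.3 kcal/mol for the dimethoxymethyl member, a gap of 3.5 kcal/mol with the dimethoxymethyl member as the lower.

The 2-fluorophenyl member comes to a barrier of 14.0 kcal/mol in free energy, the dimethoxymethyl member to one of 12.1 kcal/mol; the dimethoxymethyl member's is the lower by 1.9 kcal/mol.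

The 2-fluorophenyl member's barrier moves by +0.2 kcal/mol from electronic energy to free energy, the dimethoxymethyl member's by +1.8 kcal/mol; the gap, the dimethoxymethyl member's barrier less the 2-fluorophenyl member's, goes from -3.5 kcal/mol to -1.9 kcal/mol: a move of 1.6 kcal/mol.

Among 311 counted pairs that 235 reactions of the class form, a gap moves by 0.4 kcal/mol in the median where a barrier moves by 0.6 kcal/mol (sizes alone), and by 0.7 kcal/mol or less in eight pairs of ten; of the 175 pairs whose gap is called in electronic energy, the order in free energy is the same in 148, the reverse in none and too close to call in 27; this pair is among those counted.

As for a further pair of this class, the gap in free energy is usually found within 0.7 kcal/mol of the gap in electronic energy; against a gap's 0.4 kcal/mol, a barrier's own median move is 0.6 kcal/mol: more, but not twice as much; what is counted is what the change of the kind of energy does to a pair's gap, not the error of the harmonic treatment.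

For this pair the gap's move is 1.6 kcal/mol: beyond the 0.7 kcal/mol that covers eight cases of ten; the dimethoxymethyl member has the lower barrier in electronic energy and in free energy alike: the order holds.

How often such an estimate holds was counted on some computed cases of the class; for further cases it may hold less often.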